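I start with what is drawn: `N#Cc1ccc([C@@H:7]([C:9]#[CH:1])[O:4][CH:3]=[CH2:6])cc1`. C7 carries three things: a phenyl ring with a cyano group at its para position, the alkyne C9-C1, and the ether oxygen O4. O4 is bonded on its other side to the vinyl group C3-C6. The alkyne end C1 bears a hydrogen, and C6 is a methylene end.

I commit to the bookkeeping. C6-C1 forms. O4-C7 breaks. C3-O4 rises to a double bond and C7-C9 rises to a double bond. C6-C3 drops to a single bond. The triple bond between C9 and C1 becomes a double bond, so an allene runs over C7, C9 and C1, and C3 ends as an aldehyde carbon. The reacting atoms form a ring of six atoms at the transition state. The product is `N#Cc1ccc(C=C=CCC=O)cc1`.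

How high would I put the barrier without a computer? The forecaster reasoned that the aryl ring on C7 should ease the loss of oxygen there, and it thought that the cyano group would temper this help. It reasoned that bonding at an alkyne end should be harder than at an alkene end, since the carbon would have to bend. For the reaction energy, the forecaster expected the new carbonyl group to pay for the step. It thought that making an allene would give back part of this gain.

Now I need an energy, and a convention goes with it: what follows is electronic energy at ωB97M-V/def2-TZVP on geometries from B3LYP-D3(BJ)/def2-SVP in the gas phase wherever nothing else is named, with each barrier counted from the reactant at its lowest located minimum. For the climb to the saddle point the calculation finds a barrier of 30.2 kcal/mol in electronic energy above the reactant at its lowest located minimum at ωB97M-V/def2-TZVP//B3LYP-D3(BJ)/def2-SVP in the gas phase. On that height, the blind forecast of 30.0 kcal/mol for the barrier in electronic energy above the reactant at its lowest located minimum at ωB97M-V/def2-TZVP//B3LYP-D3(BJ)/def2-SVP in the gas phase lies 0.2 kcal/mol under the calculated value and counts as a hit. The product side comes out as a reaction energy of -26.4 kcal/mol in electronic energy between the separate, relaxed molecules of the two sides at ωB97M-V/def2-TZVP//B3LYP-D3(BJ)/def2-SVP in the gas phase. The blind forecast of -14.0 kcal/mol for the reaction energy in electronic energy between the separate, relaxed molecules of the two sides at ωB97M-V/def2-TZVP//B3LYP-D3(BJ)/def2-SVP in the gas phase lies 12.4 kcal/mol over the calculated value.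

That was one kind of energy. I go on to the next kinds. Zero-point energy is the vibrational energy that a molecule keeps even in its lowest vibrational state. Adding it, I get a barrier of 28.5 kcal/mol in electronic energy with zero-point energy above the reactant at its lowest located minimum at ωB97M-V/def2-TZVP//B3LYP-D3(BJ)/def2-SVP in the gas phase. The thermal step comes next: going from electronic energy to enthalpy at B3LYP-D3(BJ)/def2-SVP in the gas phase lowers the barrier, counted from the reactant at its lowest located minimum, by 2.0 kcal/mol. Then the harmonic treatment: going from electronic energy to free energy (harmonic, 1 atm) at B3LYP-D3(BJ)/def2-SVP in the gas phase moves the barrier, counted from the reactant at its lowest located minimum, by 0.7 kcal/mol, which counts as about the same. With the low modes handled separately and the other standard state, I arrive at a barrier of 29.1 kcal/mol in free energy (low modes after Grimme, 1 M) above the reactant at its lowest located minimum at ωB97M-V/def2-TZVP//B3LYP-D3(BJ)/def2-SVP in the gas phase.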